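In `CCO[C:1]1=[C:9](C(=O)OC)[C:10](=[O:2])[C:3](=[O:4])[N:7]1C>>CCO/[C:1]([C:9](C(=O)OC)=[C:10]=[O:2])=[N:7]\C.[C-:3]#[O+:4]`, what has to happen at N7-C3, C3-C10 and the bonds around them?

As drawn, from left to right, this step is a loss of carbon monoxide from a pyrrole-2,3-dione to an imidoylketene.

N7-C3 and C3-C10 are the two bonds that break, and both belong to the one atom C3. No bond forms between atoms that are unbonded in the reactant: every other change is a change of order along a bond already drawn. Take the reactant, `CCO[C:1]1=[C:9](C(=O)OC)[C:10](=[O:2])[C:3](=[O:4])[N:7]1C`, atom by atom. It has one five-membered ring, made of C1, C9, C10, C3 and N7. N7 bears a methyl group and is bonded to C1 and C3. C1 bears an ethoxy group and has a double bond to C9. C9 bears the methyl ester group. C10 bears O2 as a ketone oxygen, and C3 bears O4 as the carbonyl oxygen of an amide, so two carbonyl carbons stand side by side in the ring, with C3 bonded to the nitrogen. The ethoxy group, the ester group and the methyl group on N7 each stay on their atoms as drawn. Once N7-C3 and C3-C10 are broken, C3 and O4 leave as `[C-:3]#[O+:4]`, and C3-O4, drawn double in the ring, is drawn triple in that small molecule. The other product, `CCO/[C:1](=[N:7]\C)[C:9](=[C:10]=[O:2])C(=O)OC`, is an open chain with no ring. In it N7-C1 rises to a double bond, C9-C1 drops to a single bond, and C10-C9 rises to a double bond, which leaves C10 bonded to just C9 and O2 as the centre of the ketene.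

Geometries from B3LYP-D3(BJ)/def2-SVP; on them electronic energies in the gas phase, barriers from the reactant at its lowest located minimum. This step's barrier reads 47.5 kcal/mol at B3LYP/def2-SVP and 46.7 kcal/mol at B3LYP-D3(BJ)/def2-SVP, a move by -0.8 kcal/mol. Eight of ten of the 84 steps of its class computed alike show a move between -1.0 kcal/mol and -0.1 kcal/mol, with a median of -0.5 kcal/mol: this step lies inside that span. The class's median move, -0.5 kcal/mol, is small: what counts on a next step of this class computed alike is the allowance: the barrier at B3LYP/def2-SVP with the median added came within 0.5 kcal/mol of the barrier at B3LYP-D3(BJ)/def2-SVP in eight of ten or more of these steps. Held against this step: the sum, 47.0 kcal/mol, lies 0.3 kcal/mol from the barrier at B3LYP-D3(BJ)/def2-SVP, 46.7 kcal/mol: inside the allowance.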